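A: From `Clc1ccc(/[CH:1]=[CH:6]\[CH2:2][O:8][CH:9]=[CH2:7])cc1>>Clc1ccc([C@H:1]([CH2:7][CH:9]=[O:8])[CH:6]=[CH2:2])cc1`, C7-C1 has to form and O8-C2 has to break.

B: Where do those atoms stand in the reactant?

A: C7 is the terminal methylene of the vinyl group on O8, and C1 is the alkene carbon that carries the para-chlorophenyl group. The oxygen O8 is an ether link between C2 and C9, and the reactant holds no carbonyl group.

B: How are C1 and C7 connected as drawn?

A: One open chain runs C1, C6, C2, O8, C9, C7, with a double bond at each end. O8-C2 is the middle bond of that chain, and its two end atoms are the ones that join.

B: What happens to the two double bonds?

A: C6-C1 drops to a single bond and C2-C6 rises to a double bond. On the other side of the chain, C7-C9 drops to a single bond and C9-O8 rises to a double bond.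

B: What does the product look like?

A: C9 is an aldehyde carbon, C7 is a methylene between C9 and C1, and C2 is the terminal methylene of a vinyl group on C1. C1 bears hydrogen, the para-chlorophenyl group, C7 and C6, four different groups, and the product is drawn with one configuration at this stereocentre.

B: Does the aryl ring take part?

A: The para-chlorophenyl group holds no labelled atom, and none of its bonds changes. No hydrogen passes from one atom to another either.

B: What shape do the reacting atoms take at the saddle point?

A: There they form a ring of six atoms, a boat.

B: How high is the barrier?

A: Energies are electronic, at B3LYP-D3(BJ)/def2-SVP; the barrier is counted from the minimum at the reactant end of the path; each number in a solvent rests on single points at the gas-phase geometries and is set against the gas phase; 0.5 kcal/mol or less counts as about the same.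

B: The calculation gives the step a barrier of 33.2 kcal/mol in the gas phase.

A: That saddle point is the one with the boat ring of C1, C6, C2, O8, C9 and C7.

B: Acetonitrile lowers the barrier by 1.3 kcal/mol in the conductor-like model and lowers it by 0.7 kcal/mol in SMD.

A: The chlorine on the aryl ring stands outside the reacting atoms.

B: Toluene lowers the barrier by 0.6 kcal/mol in the conductor-like model and lowers it by 0.4 kcal/mol in SMD: the second counts as about the same as in the gas phase.

A: In the product, C9-O8 is the double bond of the aldehyde.

B: In the conductor-like model the barrier comes out 0.7 kcal/mol lower in acetonitrile than in toluene.

A: The ether oxygen O8 ends up as the aldehyde oxygen.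

B: The charges are IAO charges.

A: The labelled atoms are the vinyl carbons C7 and C9, the oxygen O8, the methylene carbon C2 and the alkene carbons C6 and C1, and at them C7-C1 forms, O8-C2 breaks, C9-O8 and C2-C6 rise to double bonds, and C7-C9 and C6-C1 drop to single bonds.

B: Signs aside, the labelled atoms bear 0.16 e more charge at the transition state than at the reactant end of the path.

A: Take 100 steps computed alike whose labelled atoms bear over 0.10 e more charge, signs aside, at the transition state: acetonitrile in the conductor-like model lowers the barrier in 64 of them, leaves it about the same in 20 and raises it in 16; this step is among the 64 with the lower barrier; in SMD acetonitrile lowers this step's barrier.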